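`C[NH:9][CH:8]=O.N/[CH:2]=[CH:4]\O`

Bonds. C8-C4 has to form. N9-C2 has to form. N9-C8 has to break. C4-C2 drops to a single bond.

I check that against the structures. One molecule is `C[NH:9][CH:8]=O`. N9 carries the methyl group and is joined to C8, and C8 carries the doubly bonded oxygen. The other molecule is `N/[CH:2]=[CH:4]\O`. C2 bears the amino group, C4 bears the hydroxyl group, and these two carbons share a double bond. The product is `C[NH:9][C@@H:2](N)[C@@H:4](O)[CH:8]=O`. There N9 is bonded to C2, C8 is bonded to C4, and C8 keeps its oxygen. So the pair C2 and C4 now stands between N9 and C8. That settles the bookkeeping.

The saddle point of this step has the reacting atoms in a ring of four atoms. It and the minima on both sides were optimised at B3LYP-D3(BJ)/def2-SVP in the gas phase. Every other level is a single point on those geometries.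

Two questions are open. How high is the barrier? How far does that number differ from level to level?

I fix my terms: the level is B3LYP-D3(BJ)/def2-SVP in the gas phase and the energies are given in electronic energy, unless something else is named; a barrier is counted from the separated molecules.

I take the shifts now, one level at a time. In electronic energy in the gas phase, the change from B3LYP-D3(BJ)/def2-SVP to B3LYP/def2-SVP//B3LYP-D3(BJ)/def2-SVP raises the barrier, counted from the separated molecules, by 6.1 kcal/mol. I move on to the next level. In electronic energy in the gas phase, the change from B3LYP-D3(BJ)/def2-SVP to M06-2X/def2-TZVP//B3LYP-D3(BJ)/def2-SVP raises the barrier, counted from the separated molecules, by 2.5 kcal/mol. One shift remains. In electronic energy in the gas phase, the change from B3LYP-D3(BJ)/def2-SVP to ωB97M-V/def2-TZVP//B3LYP-D3(BJ)/def2-SVP raises the barrier, counted from the separated molecules, by 1.5 kcal/mol.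

Now the barriers themselves, in the same order. I begin from the geometry's own level and write down a 40.8 kcal/mol barrier in electronic energy above the separated molecules at B3LYP-D3(BJ)/def2-SVP in the gas phase. Next on my list comes a 47.0 kcal/mol barrier in electronic energy above the separated molecules at B3LYP/def2-SVP//B3LYP-D3(BJ)/def2-SVP in the gas phase. Then I note a 43.3 kcal/mol barrier in electronic energy above the separated molecules at M06-2X/def2-TZVP//B3LYP-D3(BJ)/def2-SVP in the gas phase. I close with a 42.4 kcal/mol barrier in electronic energy above the separated molecules at ωB97M-V/def2-TZVP//B3LYP-D3(BJ)/def2-SVP in the gas phase.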